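Start with what you can read off the drawing, and here it is: `N#CC[C:8](CC#N)=[N+:9]([O-])[O-].C1CC([CH:1]=[O:4])C1>>N#CC[C:8](CC#N)([N+:9](=O)[O-])[C@@H:1](C1CCC1)[O-:4]`. Partner A is `N#CC[C:8](CC#N)=[N+:9]([O-])[O-]`, which bears C8 and N9, and partner B is `[O:4]=[CH:1]C1CCC1`, which bears C1 and O4. Take C8 on the left. It carries two identical arms, each a methylene group bearing a cyano group, and it is double-bonded to N9. N9 has a formal positive charge and holds two oxygens, each with a formal negative charge. Now look at partner B. It contains a four-membered carbon ring. C1 sits directly on that ring, bears one hydrogen and is double-bonded to O4.

As drawn, from left to right, this step is an addition of a nitronate to an aldehyde, the carbon-carbon step of the Henry reaction.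

What has to change? One bond forms, C8-C1. C8-N9 drops to a single bond, C1-O4 drops to a single bond, and the bond from N9 to one of its oxygens rises to a double bond. On the right, C8 bears both arms, N9 and C1, while O4 carries a negative charge. So the drawing gives you one new bond and leaves you with several open questions. How long is that bond at the saddle point, and how far has it come? Which partner gives electrons? What does it cost to bend each partner into shape? How high is the barrier, and where does the step end?

A word on terms: charges are IAO charges and bond orders are Wiberg bond orders in the IAO basis, at B3LYP-D3(BJ)/ma-def2-SVP (with p functions on hydrogen).

Now go to the saddle point, which has a single imaginary frequency of 286i cm-1. The optimised structure there has C8-C1 at 1.89 Å at the transition state, and the product end of the path has C8-C1 at 1.70 Å at the product end of the path. How far along is the new bond? C8-C1 has made 73% of its change in bond order at the transition state, and this is a late transition state. And the two drawn double bonds? At the saddle point you find a C8-N9 bond order of 1.05 at the transition state and a C1-O4 bond order of 1.38.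

Which way does the charge run? Partner A has given up 0.47 e of charge at the transition state, and partner B has taken up 0.47 e of charge at the transition state. Look at the receiving carbon too: C1 starts with a charge of 0.28 e on C1 at the reactant end of the path and has a charge of 0.20 e on C1 at the transition state.

A word on energies: energies are given in electronic energy at ωB97M-V/def2-TZVP//B3LYP-D3(BJ)/ma-def2-SVP (with p functions on hydrogen) in a conductor-like polarizable continuum model of dimethyl sulfoxide and a barrier is counted from the complex of the two partners, unless something else is named; the geometries were optimised in that medium too.

Which pair of frontier orbitals lies closer? The gap from the HOMO of partner B to the LUMO of partner A at B3LYP-D3(BJ)/ma-def2-SVP (with p functions on hydrogen), 6.8 eV, is larger than the gap from the HOMO of partner A to the LUMO of partner B at B3LYP-D3(BJ)/ma-def2-SVP (with p functions on hydrogen), 4.6 eV. And the bill for bending? The electronic distortion energy of partner A at B3LYP-D3(BJ)/ma-def2-SVP (with p functions on hydrogen) in a conductor-like polarizable continuum model of dimethyl sulfoxide, 8.9 kcal/mol, is smaller than that of partner B, 17.1 kcal/mol. Set against that bill, the calculation has an electronic interaction energy of -23.2 kcal/mol between the two distorted partners at the transition state at B3LYP-D3(BJ)/ma-def2-SVP (with p functions on hydrogen) in a conductor-like polarizable continuum model of dimethyl sulfoxide.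

So how high is the climb? The step needs a barrier of 8.5 kcal/mol above the complex of the two partners, in electronic energy at ωB97M-V/def2-TZVP//B3LYP-D3(BJ)/ma-def2-SVP (with p functions on hydrogen) in a conductor-like polarizable continuum model of dimethyl sulfoxide. And where does it end? The path closes with a 5.9 kcal/mol reaction energy between the minima at the two ends of the path, in electronic energy at ωB97M-V/def2-TZVP//B3LYP-D3(BJ)/ma-def2-SVP (with p functions on hydrogen) in a conductor-like polarizable continuum model of dimethyl sulfoxide.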